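`COC(=O)[C@@H:7]1CC[CH2:3][N:4]1[C:2]([C:1](NC(=O)c1csc(-c2cccnc2)n1)=[CH2:5])=[O:6]`

Look first at the bond C2-N4, the link between a carbonyl carbon and a ring nitrogen in this molecule: `COC(=O)[C@@H:7]1CC[CH2:3][N:4]1[C:2]([C:1](NC(=O)c1csc(-c2cccnc2)n1)=[CH2:5])=[O:6]`. No bond forms or breaks: this is a turn about the bond from carbon to nitrogen of a tertiary amide. N4 belongs to a pyrrolidine ring and carries no hydrogen. On one flank it has C7, the ring carbon that bears a methyl ester and is the stereocentre; on the other it has C3, a plain ring methylene. C2 carries the carbonyl oxygen O6 and the alkene carbon C1. C1 in turn carries the methylene C5 through its double bond, plus a secondary amide nitrogen, and that nitrogen leads through another carbonyl to a thiazole ring with a pyridine ring at its far end. All of that long arm hangs from C1, and the ester hangs from C7, on either side of the moving bond. Behind both energies and geometries stands the neural network potential OrbMol v2. The drawing gives the connections and leaves the shape to us. Which ring carbon holds the side of O6 at each end of the turn? How far round do the torsions go? Does N4 stay in plane with its neighbours, or does it fold as the bond turns? Does C2-N4 stretch at the saddle point, and do the bonds beside it respond? Does the alkene arm stay put while the amide turns? What does the passage cost, and which end lies lower?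

The side of O6 is held by C7 before the turn and by C3 after the turn. The torsion angle O6-C2-N4-C3 runs from about 165° through 57° in the transition structure to about -10°. The dihedral angle O6-C2-N4-C7 runs from about -5° before the turn to -65° in the transition state and to about -155° after the turn. At the transition state C7 and C3 straddle the carbonyl plane and lean toward O6. The total of the bond angles around N4 moves from 360° through about 335° at the saddle to 353°. Now the bonds at the centre. C2-N4 passes from 1.36 Å before the turn to 1.44 Å at the saddle and to 1.37 Å after the turn. C2-O6 is 1.22 Å before the turn, 1.20 Å at the saddle point and 1.22 Å after the turn. Before the turn C2-C1 is 1.51 Å, at the transition state 1.50 Å, after the turn 1.51 Å. The potential was trained to match ωB97M-V/def2-TZVPD. The alkene arm comes next. C1-C2 turns as well on the way. At the saddle point the tilt about C1-C2, counted from flat, comes to about 0°; it is about 60° before the turn and about 50° after the turn. The measure is gas-phase electronic energy, from the starting minimum. Passing the saddle point takes a barrier of 13.6 kcal/mol. The barrier is that of a single starting conformer. The end minus the start is 0.2 kcal/mol, too little to call one the lower. Only one of the two ways over the top was calculated.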